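What has to be made and broken in the step `COC(=O)[C:8]1=[C:7](C2OCCO2)[CH2:9][N:5]=[N:4][CH2:6]1>>COC(=O)[C:8]([C:7](C1OCCO1)=[CH2:9])=[CH2:6].[N:5]#[N:4]`, and what barrier does the calculation give for it?

The step drawn here, read from left to right, is a retro-Diels-Alder loss of dinitrogen from a 3,6-dihydropyridazine to a diene.

The bonds that have to be broken are C9-N5 and C6-N4, the two links between the ring carbons and the nitrogen pair. What has to be made are multiple bonds between atoms already joined: C9-C7 rises to a double bond, C8-C6 rises to a double bond, and N4-N5 rises to a triple bond. C7-C8 drops to a single bond. No bond forms between atoms that stand apart in the reactant.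

The reactant `COC(=O)[C:8]1=[C:7](C2OCCO2)[CH2:9][N:5]=[N:4][CH2:6]1` holds one six-membered ring, read around as C6, C8, C7, C9, N5, N4. Its carbon-carbon double bond joins C7 and C8, and its nitrogen-nitrogen double bond joins N4 and N5. C6 and C9 are methylene carbons, each bearing two hydrogens and standing between a nitrogen and a doubly bonded ring carbon. C8 bears a methyl ester group through its carbonyl carbon. C7 bears a dioxolane ring through the carbon that lies between that ring's two oxygens, and this carbon carries one hydrogen. Each nitrogen has one carbon neighbour and the other nitrogen, and neither bears a further group.

The products are the diene `[CH2:6]=[C:8]([C:7](=[CH2:9])C1OCCO1)C(=O)OC` and dinitrogen `[N:5]#[N:4]`. The six-membered ring is gone: in the diene an open four-carbon chain runs C6, C8, C7, C9, with C6 and C9 as terminal methylene ends, the ester group on C8 and the dioxolane ring on C7. N4 and N5 leave as a separate molecule, bonded to each other alone.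

The geometries come from B3LYP-D3(BJ)/def2-SVP; the barriers, electronic energies in the gas phase, count from the reactant at its lowest located minimum.

This step's barrier is 8.7 kcal/mol at B3LYP-D3(BJ)/def2-SVP and 11.4 kcal/mol at ωB97M-V/def2-TZVP: it moves by +2.7 kcal/mol.

The 326 steps of its class computed alike show +3.3 kcal/mol in the median for that change, eight of ten between +2.5 kcal/mol and +4.4 kcal/mol: this step lies inside that span.

For a next step of this class computed alike: add the class's median to the barrier at B3LYP-D3(BJ)/def2-SVP and allow for 1.1 kcal/mol: so near the sum came to the barrier at ωB97M-V/def2-TZVP in eight of ten or more of these steps.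

For this step too the sum came within the allowance: 12.0 kcal/mol, 0.6 kcal/mol from its barrier at ωB97M-V/def2-TZVP.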